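As drawn in `C[N:8]=[N+:3]=[N-:6].c1cc(C[C:7]#[CH:9])co1>>C[n:8]1[n:3][n:6][cH:9][c:7]1Cc1ccoc1`, a methyl group sits on N8, one end of the azide chain, while N6 at the other end carries no substituent. Apart from the methyl group, that chain is the whole of methyl azide: three nitrogens in a row, with N3 in the middle bearing the formal positive charge and N6 the formal negative charge. The other molecule is a terminal alkyne. Its C9 bears one hydrogen, and its C7 bears a methylene group that links it to a furan ring, at a ring carbon with no bond to the oxygen. The two molecules join at both ends of the azide chain. N8-C7 forms between the two substituted atoms, and N6-C9 forms between the two unsubstituted ones. Two bonds form and none breaks outright. C7-C9 drops from a triple bond to a double bond, and N8-N3 drops to a single bond. The product contains a new five-membered triazole ring of three nitrogens and two carbons, in which the methyl and methylene groups stand on neighbouring ring atoms, N8 and C7.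

This reaction's class has a card (the numbers of one class's reactions, counted together), which rests on 52 reactions of our own computing; each is, as drawn, a 1,3-dipolar cycloaddition of an azide to an alkyne; without exception they pair an azide with a terminal alkyne; where a reaction has more than one path, the card counts the one that bonds the substituted carbon of the alkyne to the substituted nitrogen of the azide. The card's members are told apart by the group on the azide's nitrogen and the group on the methylene carbon beside a terminal triple bond; no other drawn feature differs among them. All energies here are electronic, at ωB97M-V/def2-TZVP//B3LYP-D3(BJ)/def2-SVP in the gas phase, and a barrier is measured from the separated molecules. Eight of ten barriers of the card lie between 16.4 kcal/mol and 19.3 kcal/mol; the median is 18.0 kcal/mol. The card checks itself: one member is left out and estimated by the median of the rest, and so each in turn; the mean miss is 1.1 kcal/mol, and for 88% of the members the estimate comes within two kcal/mol. For this reaction, left out of the count, the card says 18.0 kcal/mol. Computed, this reaction's barrier comes to 18.7 kcal/mol. That lies inside the span of the card's middle eight tenths. Estimate and calculation lie 0.7 kcal/mol apart, the estimate too low; on the mean the card errs by 1.1 kcal/mol, so this miss is the smaller. At the saddle point, in eight of ten of the card's reactions N8-C7 measures between 2.20 Å and 2.25 Å; the card's estimate is 2.23 Å, the calculated length 2.23 Å; in eight of ten of the card's reactions N6-C9 measures between 2.10 Å and 2.16 Å; the card's estimate is 2.12 Å, the calculated length 2.13 Å. Of the two forming bonds, estimate and calculation have the same one as the longer: N8-C7.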